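Which groups sit on or next to the reacting atoms? The reaction as drawn is `C[C:10]1=[C:5](C(F)(F)F)[C@@:8]2(Cl)[C:1](=O)[O:6][C@@H:4]1[CH:7]=[CH:11]2>>O=[C:1]=[O:6].C[c:10]1[cH:4][cH:7][cH:11][c:8](Cl)[c:5]1C(F)(F)F`.

The step drawn here, read from left to right, is a retro-Diels-Alder loss of carbon dioxide from the bicyclic adduct of a 2-pyrone and an alkyne.

The reactant is a bicycle: a six-membered carbon ring with two double bonds, spanned by an ester bridge. C8 carries a chlorine atom and the carbonyl carbon C1 of that bridge. C4 carries one hydrogen and the ester oxygen O6. Next to C8 stands C5, with the trifluoromethyl group; next to C4 stands C10, with the methyl group.

Which bonds are gone on the product side? Two bonds break, C8-C1 and C4-O6, and both ends of the ester bridge come away from the carbon ring.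

Which bonds are new? The drawing shows no new connection between two atoms that were apart in the reactant; what is new lies in the bonds already there. O6-C1 rises to a double bond. C8-C5, C8-C11, C7-C4 and C4-C10, all drawn single in the reactant, gain double-bond character as bonds of a benzene ring. C5-C10 and C11-C7, drawn double in the reactant, are bonds of that same ring in the product.

What stands on the product side? One molecule is carbon dioxide, made of C1, O6 and the carbonyl oxygen. The other is the benzene ring, in which chlorine, trifluoromethyl and methyl occupy three neighbouring positions.

The level is B3LYP-D3(BJ)/def2-SVP in the gas phase, for geometries and harmonic frequencies too; throughout this class one molecule becomes two; both reaction energies are differences between the separate, relaxed molecules of the two sides, product side less reactant side; free energies are for ideal gases at 298.15 K, each species at 1 atm.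

The correction of this step is -13.0 kcal/mol: its reaction energy is -48.5 kcal/mol in electronic energy and -61.5 kcal/mol in free energy.

By itself the entropy term is -12.2 kcal/mol: each of the two products has translation and rotation of its own, where the one reactant had a single share; the rest of the correction, -0.8 kcal/mol, is zero-point energy and thermal enthalpy.

Over all 8,144 computed steps in which one molecule becomes two, whatever their class, none larger than 24 non-hydrogen atoms, the corrections centre on a median of -15.1 kcal/mol, with four in five between -17.1 kcal/mol and -13.3 kcal/mol; without a class to go by, the estimate is the electronic reaction energy less 15.1 kcal/mol, give or take 2.0 kcal/mol. The margin is too narrow for some kinds of splitting, though, which take off about 18 kcal/mol.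

Counting this class alone, 367 steps give a median correction of -13.5 kcal/mol, four in five between -14.4 kcal/mol and -12.9 kcal/mol; this step lies inside that range.

For a further step of the class: take 13.5 kcal/mol off its electronic reaction energy to obtain the one in free energy; margin 0.9 kcal/mol, as far as that range reaches from the median; what the margin covers is the correction's spread, not the error of a reaction energy.

The coarser rule, worked on this step, gives -63.6 kcal/mol where the calculation has -61.5 kcal/mol: 2.1 kcal/mol apart, outside the coarser rule's margin of 2.0 kcal/mol.

Worked with the class's median, -48.5 kcal/mol less 13.5 kcal/mol comes to -62.0 kcal/mol, 0.5 kcal/mol from the computed -61.5 kcal/mol, inside the class's margin of 0.9 kcal/mol; here the class's rule comes nearer.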